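In `CC(=O)OC[C:8](=[CH2:6])[CH2:5][S@@+:4](C)[CH2-:7]>>CC(=O)OC[C:8]([CH2:6][CH2:7][S:4]C)=[CH2:5]`, the sulfur S4 on the left carries the formal positive charge and three carbons: a methyl group, the methylene carbon C7 with the formal negative charge, and the methylene carbon C5. C5 is bonded to C8. C8 bears the terminal methylene carbon C6 through a double bond, and also a methylene group that carries the acetate ester. On the right, S4 is neutral and holds the methyl group and C7, and C7 is now bonded to C6. Read across the arrow, C6-C7 forms and C5-S4 breaks, while C8-C5 rises to a double bond and C6-C8 drops to a single bond. The step drawn here, read from left to right, is a [2,3]-sigmatropic rearrangement of an allylic sulfonium or ammonium ylide.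

The saddle point and the minima on both sides were optimised at B3LYP-D3(BJ)/def2-SVP. At the saddle point, the reacting atoms form a ring of five atoms. How high is the barrier to that saddle point, how much energy lies between the two ends of the step, and how far do these numbers differ from level to level on these geometries? Unless something else is named, barriers are counted from the reactant at its lowest located minimum and given in electronic energy, in the gas phase, at B3LYP-D3(BJ)/def2-SVP. The calculation gives a barrier of 1.6 kcal/mol above the reactant at its lowest located minimum, in electronic energy at B3LYP-D3(BJ)/def2-SVP in the gas phase. Beside it stands a reaction energy that comes to -55.5 kcal/mol between the reactant and the product, each at its lowest located minimum, in electronic energy at B3LYP-D3(BJ)/def2-SVP in the gas phase.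

Single points on these geometries come next, and B3LYP/6-31G(d) is the one to take up at the start. It yields a barrier of 2.8 kcal/mol above the reactant at its lowest located minimum, in electronic energy at B3LYP/6-31G(d)//B3LYP-D3(BJ)/def2-SVP in the gas phase. The two ends of the step are then separated by a reaction energy that comes to -58.2 kcal/mol between the reactant and the product, each at its lowest located minimum, in electronic energy at B3LYP/6-31G(d)//B3LYP-D3(BJ)/def2-SVP in the gas phase. As for the shift, in electronic energy in the gas phase, the change from B3LYP-D3(BJ)/def2-SVP to B3LYP/6-31G(d)//B3LYP-D3(BJ)/def2-SVP raises the barrier, counted from the reactant at its lowest located minimum, by 1.2 kcal/mol.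

What does a change of basis set make of the numbers at the geometry's own level? Here B3LYP-D3(BJ)/def2-TZVP is the level to read, and it has a barrier of 3.5 kcal/mol above the reactant at its lowest located minimum, in electronic energy at B3LYP-D3(BJ)/def2-TZVP//B3LYP-D3(BJ)/def2-SVP in the gas phase. The step as a whole comes with a reaction energy that comes to -48.2 kcal/mol between the reactant and the product, each at its lowest located minimum, in electronic energy at B3LYP-D3(BJ)/def2-TZVP//B3LYP-D3(BJ)/def2-SVP in the gas phase. Against the starting level, in electronic energy in the gas phase, the change from B3LYP-D3(BJ)/def2-SVP to B3LYP-D3(BJ)/def2-TZVP//B3LYP-D3(BJ)/def2-SVP raises the barrier, counted from the reactant at its lowest located minimum, by 1.9 kcal/mol.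

Two levels with other functionals remain, both on the basis set of the previous level. What do they give? The calculation at M06-2X/def2-TZVP arrives at a barrier of 6.6 kcal/mol above the reactant at its lowest located minimum, in electronic energy at M06-2X/def2-TZVP//B3LYP-D3(BJ)/def2-SVP in the gas phase. Its counterpart for the two ends is a reaction energy that comes to -51.8 kcal/mol between the reactant and the product, each at its lowest located minimum, in electronic energy at M06-2X/def2-TZVP//B3LYP-D3(BJ)/def2-SVP in the gas phase. The shift is stated plainly: in electronic energy in the gas phase, the change from B3LYP-D3(BJ)/def2-SVP to M06-2X/def2-TZVP//B3LYP-D3(BJ)/def2-SVP raises the barrier, counted from the reactant at its lowest located minimum, by 5.0 kcal/mol. The remaining level, ωB97M-V/def2-TZVP, has a barrier of 7.4 kcal/mol above the reactant at its lowest located minimum, in electronic energy at ωB97M-V/def2-TZVP//B3LYP-D3(BJ)/def2-SVP in the gas phase. For the two ends it has a reaction energy that comes to -52.2 kcal/mol between the reactant and the product, each at its lowest located minimum, in electronic energy at ωB97M-V/def2-TZVP//B3LYP-D3(BJ)/def2-SVP in the gas phase. Finally, in electronic energy in the gas phase, the change from B3LYP-D3(BJ)/def2-SVP to ωB97M-V/def2-TZVP//B3LYP-D3(BJ)/def2-SVP raises the barrier, counted from the reactant at its lowest located minimum, by 5.8 kcal/mol.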